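`COC(=O)[C:4]1=[C:5](c2ccco2)[CH2:6][N:2]=[N:9][CH2:8]1`

A methyl ester group sits on C4 and a furan ring sits on C5 in this step: `COC(=O)[C:4]1=[C:5](c2ccco2)[CH2:6][N:2]=[N:9][CH2:8]1>>COC(=O)[C:4]([C:5](c1ccco1)=[CH2:6])=[CH2:8].[N:2]#[N:9]`. As drawn, from left to right, this step is a retro-Diels-Alder loss of dinitrogen from a 3,6-dihydropyridazine to a diene.

The reactant, `COC(=O)[C:4]1=[C:5](c2ccco2)[CH2:6][N:2]=[N:9][CH2:8]1`, is a six-membered ring of four carbons and two nitrogens, read round as C4, C5, C6, N2, N9, C8 and back to C4. It holds two double bonds: C5-C4, between the two carbons that carry the substituents, and N9-N2, between the two nitrogens. The ester group is joined to C4 through its carbonyl carbon. The furan ring is joined to C5 through the furan carbon bonded to the furan oxygen. C6 and C8 are methylene groups, each bearing two hydrogens. C6 links C5 to N2, and C8 links C4 to N9. The two halves of the ring differ: C6 has the furan-bearing carbon as its neighbour, and C8 has the ester-bearing carbon. Each nitrogen bears one ring carbon, the other nitrogen and no hydrogen.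

Two bonds break, C6-N2 and C8-N9, and both are carbon-nitrogen bonds of the ring. C6-C5 rises to a double bond. C4-C8 rises to a double bond. C5-C4 drops to a single bond. N9-N2, drawn double in the ring, is drawn triple in the departing dinitrogen, `[N:2]#[N:9]`. One molecule gives two. What is new in `COC(=O)[C:4]([C:5](c1ccco1)=[CH2:6])=[CH2:8]` is an open chain of four carbons, C8, C4, C5 and C6, with a methylene at each end, the ester group on C4 and the furan ring on C5.

Barriers from the reactant at its lowest located minimum, in electronic energy, in the gas phase, on geometries optimised at B3LYP-D3(BJ)/def2-SVP. This step's barrier is 11.4 kcal/mol at B3LYP/def2-SVP and 11.0 kcal/mol at B3LYP-D3(BJ)/def2-SVP: it moves by -0.4 kcal/mol. In its class, 326 steps computed alike, the same change comes to -0.2 kcal/mol in the median and to between -0.8 kcal/mol and +0.4 kcal/mol in eight of ten: this step lies inside that span. A small median move, -0.2 kcal/mol: on a next step of this class computed alike allow for 0.6 kcal/mol around the barrier at B3LYP/def2-SVP with the median added: so near the sum came to the barrier at B3LYP-D3(BJ)/def2-SVP in eight of ten or more of these steps. This step's own sum, 11.2 kcal/mol, misses its barrier at B3LYP-D3(BJ)/def2-SVP by 0.2 kcal/mol: within the allowance.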